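`COC(=O)[N:4]=[N+:3]=[N-:9].NC(=O)[CH:2]=[CH2:6]>>COC(=O)[N:4]1[N:3]=[N:9][C@@H:2](C(N)=O)[CH2:6]1`

`COC(=O)[N:4]=[N+:3]=[N-:9].C[CH:2]=[CH2:6]>>COC(=O)[N:4]1[N:3]=[N:9][C@H:2](C)[CH2:6]1`

Each of the two reactions drawn here, read from left to right, is a 1,3-dipolar cycloaddition of an azide to an alkene.

The two drawings differ in a single group on C2: the carbamoyl member has a carbamoyl group there, the methyl member a methyl group. The azide is the same molecule in each reaction, a chain of three nitrogens, N4, N3 and N9, with N3 in the centre and a methoxycarbonyl group on N4. The alkene of the carbamoyl member is acrylamide and that of the methyl member is propene; in each, a double bond joins the substituted carbon C2 to the terminal methylene carbon C6. The same two bonds form in both reactions: N4-C6 and N9-C2. Neither reaction breaks a bond outright. N4-N3 drops to a single bond, and C6-C2 drops to a single bond. The varied group is attached directly to C2, an atom that takes on a new bond, and the atoms of the group stand outside the forming ring. Each product is a triazoline, a five-membered ring of N4, N3, N9, C2 and C6, with a double bond between N3 and N9. In it, N4 keeps the methoxycarbonyl group, C6 is a methylene carbon, and C2 bears one hydrogen and the varied group.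

The two barriers have the same kind of zero: the separated molecules; a gap is called only where it is larger than 1.0 kcal/mol; the energies at both levels rest on the geometries optimised at B3LYP-D3(BJ)/def2-SVP; all barriers here are electronic energies in the gas phase.

For the carbamoyl member the barrier at M06-2X/def2-TZVP is 19.8 kcal/mol, for the methyl member it is 23.3 kcal/mol; the gap is 3.5 kcal/mol, and the lower barrier is the carbamoyl member's.

At ωB97M-V/def2-TZVP one finds a barrier of 17.5 kcal/mol for the carbamoyl member and of 21.1 kcal/mol for the methyl member: the two lie 3.6 kcal/mol apart, and the carbamoyl member has the lower barrier.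

Set against M06-2X/def2-TZVP, ωB97M-V/def2-TZVP moves the carbamoyl member's barrier by -2.3 kcal/mol and the methyl member's by -2.2 kcal/mol; the gap, the methyl member's barrier less the carbamoyl member's, goes from +3.5 kcal/mol to +3.6 kcal/mol: a move of 0.1 kcal/mol.

With 490 pairs of 505 reactions of this class counted, a gap moves by 0.2 kcal/mol in the median where a barrier moves by 2.3 kcal/mol (sizes alone), and by 0.4 kcal/mol or less in eight pairs of ten; counted over the 271 pairs whose gap is called at M06-2X/def2-TZVP: the same order at ωB97M-V/def2-TZVP in 256, the other order in none, too close to call in 15; the count takes in this pair too.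

If a further pair of this class is in question, the gap at M06-2X/def2-TZVP carries over to ωB97M-V/def2-TZVP as it is, within 0.4 kcal/mol in eight cases of ten; a barrier by itself moves by 2.3 kcal/mol in the median, at least twice as far as a gap (0.2 kcal/mol); these numbers are on the change of level alone, not on how true either level is.

This pair's own move of the gap, 0.1 kcal/mol, lies within the 0.4 kcal/mol that covers eight cases of ten; the carbamoyl member has the lower barrier at M06-2X/def2-TZVP and at ωB97M-V/def2-TZVP alike: the order holds.

How often such an estimate holds was counted on some computed cases of the class; for further cases it may hold less often.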